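`CC[C:9]1=[CH:7][CH2:6][S:8](=O)(=O)[C@@H:2]1c1ccccc1>>CC/[C:9]([CH:7]=[CH2:6])=[CH:2]/c1ccccc1.O=[S:8]=O`

`O=[S:8]1(=O)[CH2:6][CH:7]=[C:9](c2ncco2)[C@@H:2]1c1ccccc1>>O=[S:8]=O.c1ccc(/[CH:2]=[C:9](/c2ncco2)[CH:7]=[CH2:6])cc1`

One class holds both reactions shown: taken from left to right as drawn, either one is a cheletropic loss of sulfur dioxide from a 3-sulfolene to a diene.

Single change between the two structures: the group on C9 is ethyl in the ethyl member and an oxazol-2-yl ring in the oxazol-2-yl member. Left-hand side, for both members: one molecule, a five-membered ring running C2, C9, C7, C6, S8, with two oxygens on S8 and a phenyl group on C2. Right-hand side, again for both: two separate molecules, sulfur dioxide, which holds S8 and its two oxygens, and an open-chain diene made of C6, C7, C9 and C2 in a row. Two bonds break: C6-S8 and C2-S8 are lost, and the ring with them. No pair of atoms gets a bond it lacked on the left. Within the carbon chain, C6-C7 rises to a double bond and C9-C2 rises to a double bond, while C7-C9 drops to a single bond. Now the place of the group. On the left-hand side it stands on C9, a ring carbon; on the right-hand side it stands on C9 as an inner carbon of the diene, between C2 and C7. So it sits directly on an atom whose bonds change, C9 being an end of both C7-C9 and C9-C2. C9 has no bond to S8 on either side; it is next to C2, which is bonded to S8 on the left, and C7 lies between it and C6, the other carbon bonded to S8 there.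

One definition serves both members: right-hand side less left-hand side, taken between the separate, relaxed molecules of the two sides; which member has the lower, that is the more negative, reaction energy is said only for differences above 1.0 kcal/mol; only the kind of energy changes; level and medium stay B3LYP-D3(BJ)/def2-SVP and the gas phase; the same structures, optimised at B3LYP-D3(BJ)/def2-SVP, are used for both kinds of energy, and the harmonic frequencies come from that level; free energy is meant at 298.15 K, with each molecule as an ideal gas at 1 atm; one molecule ends as two in both reactions: translation and rotation are gained at the cost of vibration, a gain of entropy that the free energy counts and the electronic energy does not.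

Taken in electronic energy, the reaction energy is 10.6 kcal/mol in the ethyl member's case and 9.2 kcal/mol in the oxazol-2-yl member's: the oxazol-2-yl member is lower in reaction energy by 1.4 kcal/mol.

In free energy the reaction energy of the ethyl member is -5.8 kcal/mol and that of the oxazol-2-yl member -6.8 kcal/mol; with a difference of 1.0 kcal/mol no lower member is named.

Run the oxazol-2-yl member's reaction forwards and the ethyl member's backwards, on paper: the energy of that exchange is the oxazol-2-yl member's reaction energy less the ethyl member's.

As the kind of energy changes, the ethyl member's reaction energy shifts by -16.4 kcal/mol, the oxazol-2-yl member's by -16.0 kcal/mol; the difference between the two changes by 0.4 kcal/mol, from -1.4 kcal/mol to -1.0 kcal/mol.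

In this class, where 365 pairs of 285 reactions are counted, signs aside, the median is 16.4 kcal/mol for a reaction energy's shift and 0.4 kcal/mol for a difference's change, and 0.8 kcal/mol bounds the change in eight pairs out of ten; for the 269 pairs that can be ranked in electronic energy, the ranking in free energy is the same in 248, reversed in none and too close to call in 21; this pair was itself counted.

Looking ahead to the next pair of this class, the difference in electronic energy serves as the estimate in free energy, to within 0.8 kcal/mol eight times out of ten; in 248 of the 269 ranked pairs the lower member stays the same; the 0.4 kcal/mol of a difference compares with 16.4 kcal/mol for a reaction energy on its own: at least double; the 0.8 kcal/mol reflects how the differences scatter, not how accurate the harmonic treatment is.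

In this pair the difference changes by 0.4 kcal/mol, within the rule's 0.8 kcal/mol; and a ranking is possible in electronic energy (the oxazol-2-yl member lower) but not in free energy.

How often such an estimate holds was counted on some computed cases of the class; for further cases it may hold less often.

On the same geometries the more reliable ωB97M-V/def2-TZVP gives electronic reaction energies of +19.3 kcal/mol for the ethyl member and +18.6 kcal/mol for the oxazol-2-yl member. In free energy that makes +2.9 kcal/mol for the ethyl member and +2.6 kcal/mol for the oxazol-2-yl member, which is uphill, not downhill.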